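Let us put the step on the board and read it before we reason about anything: `C[N-:3][N+:5]#[C:6]c1ccc([N+](=O)[O-])cc1.c1coc([C:7]#[CH:1])n1>>C[n:3]1[n:5][c:6](-c2ccc([N+](=O)[O-])cc2)[c:7](-c2ncco2)[cH:1]1`. Start with what sits on the reacting atoms. N3 carries a methyl group and the formal negative charge. N5 next to it carries the formal positive charge. C6 carries a benzene ring with a nitro group at the opposite end of that ring. On the other molecule, C7 carries an oxazole ring, and C1 carries only its hydrogen. Partner A is `C[N-:3][N+:5]#[C:6]c1ccc([N+](=O)[O-])cc1`, which bears N3, N5 and C6, and partner B is `[CH:1]#[C:7]c1ncco1`, which bears C1 and C7. As drawn, from left to right, this step is a 1,3-dipolar cycloaddition of a nitrile imine to an alkyne. The bonds that form are C6-C7 and N3-C1. The product as drawn holds a five-membered ring with two adjacent nitrogens.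

What would one expect from these structures alone? The forecaster reasoned that the nitro group should make C6 more electrophilic and that the oxazole ring should make C7 the more nucleophilic end of the alkyne. The forecaster concluded that the largest orbital coefficients should meet at C6 and C7, so C6-C7 should run ahead of N3-C1 at the saddle point. The forecaster expected the rings on C6 and C7 to keep that bond from becoming very short. N3-C1 should trail it, with smaller orbital overlap. The forecaster reasoned that a nitrile imine should be a reactive dipole and that conjugation on both partners should ease the climb from the complex.

Now we go to the saddle point itself. The optimised structure has C6-C7 at 2.42 Å and N3-C1 at 2.26 Å at the transition state. Let us take these two distances one at a time. The forecast of 2.22 Å for C6-C7 proved 0.20 Å too short. On N3-C1, the forecast of 2.45 Å for N3-C1 proved 0.19 Å too long. For scale, we write beside them the finished ring, with a C6-C7 distance of 1.44 Å at the product end of the path and an N3-C1 distance of 1.35 Å.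

How far has each bond come? We fix one convention for that: by bond order is meant the Wiberg bond order in the IAO basis, by charge the IAO charge, at B3LYP-D3(BJ)/def2-SVP. The calculation has a bond order of 0.18 for C6-C7 at the transition state and a bond order of 0.24 for N3-C1. Put on a common scale, C6-C7 stands at 14% of its change in bond order, and N3-C1 stands at 18% of its change in bond order. The blind forecast that C6-C7 would be further along than N3-C1 at the transition state does not hold: at the transition state, N3-C1 and C6-C7 are about equally far along. The two bonds share a synchronicity of 0.87 at the transition state. Along the path N3-C1 and C6-C7 change together. Along the path the bonds change in one stage. This is an early transition state.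

We turn to energies now, and here the level is ωB97M-V/def2-TZVP//B3LYP-D3(BJ)/def2-SVP in the gas phase, energies are told in free energy (harmonic, 1 atm) and a barrier is measured from the complex of the two partners, save where something else is named. Which frontier pairing sits closer? The gap from the HOMO of partner B to the LUMO of partner A at B3LYP-D3(BJ)/def2-SVP, 4.0 eV, is smaller than the gap from the HOMO of partner A to the LUMO of partner B at B3LYP-D3(BJ)/def2-SVP, 4.7 eV. What does it cost, in electronic energy, to bend each partner into its saddle-point shape? The electronic distortion energy of partner A at B3LYP-D3(BJ)/def2-SVP in the gas phase, 10.9 kcal/mol, is larger than that of partner B, 5.7 kcal/mol. Set beside these on the board stands an electronic interaction energy of -15.6 kcal/mol between the two distorted partners at the transition state at B3LYP-D3(BJ)/def2-SVP in the gas phase.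

How high is the climb, then? We write down a barrier of 12.7 kcal/mol in free energy (harmonic, 1 atm) above the complex of the two partners at ωB97M-V/def2-TZVP//B3LYP-D3(BJ)/def2-SVP in the gas phase. The blind forecast of 14.0 kcal/mol for the barrier in free energy (harmonic, 1 atm) above the complex of the two partners at ωB97M-V/def2-TZVP//B3LYP-D3(BJ)/def2-SVP in the gas phase proved 1.3 kcal/mol too high, which counts as a hit. Where does the step end? The path closes with a reaction energy that comes to -103.8 kcal/mol in free energy (harmonic, 1 atm) between the minima at the two ends of the path at ωB97M-V/def2-TZVP//B3LYP-D3(BJ)/def2-SVP in the gas phase.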